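How high is the barrier to this step, and where does the step finish: `Cc1ccc2oc(CNC(=O)C3([CH2:9])Cc4ccccc4C3)cc2c1.COC(=O)[CH:2]=[CH2:1]>>COC(=O)[CH:2][CH2:1][CH2:9]C1(C(=O)NCc2cc3cc(C)ccc3o2)Cc2ccccc2C1`?

The change drawn is an addition of a carbon radical to an alkene that bears an acceptor group.

The answer begins with the drawn structures. The substrate carries its unpaired electron on C9, a methylene carbon bonded to a carbon of a five-membered ring, and that ring is fused to a benzene ring. The same ring carbon bears the amide group. The methyl acrylate has its alkene between C1, a methylene end, and C2, which bears the ester group. One bond forms, C9-C1, and no bond breaks. C1-C2 falls to a single bond. In the product, C2 carries the unpaired electron beside the ester group, and C1 links it to C9.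

Two questions on geometry arise from this. How close do C9 and C1 stand at the transition state, and how much has the alkene bond stretched there? The optimised structures show C9-C1 at 2.31 Å at the saddle, against a C9-C1 distance of 1.54 Å at the path's end. For the alkene bond, the computation finds C1-C2 at 1.32 Å at the reactant end, a C1-C2 distance of 1.35 Å at the saddle and a C1-C2 distance of 1.48 Å at the product end of the path.

The energies remain. For these, gas-phase free energy (low modes after Grimme, 1 atm and 298 K) is meant, counted from the partners' complex. Behind structures and energies stands a neural network potential named OrbMol v2. This step has a 9.0 kcal/mol barrier. As for where it finishes, the calculation places it at a -20.7 kcal/mol reaction energy, between the path's two minima. The barrier counts from one arrangement and conformer of the partners, and a lower one may exist. The potential was built to copy ωB97M-V in def2-TZVPD. Not drawn is a hydrogen bond at the transition state, from a hydrogen on nitrogen of the substrate to a carbonyl oxygen of the methyl acrylate.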